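I read the drawing before anything else: `C1CC1[NH2+:5][BH3-:7].C[C:6](CC(F)F)=[O:1]>>C1CC1[NH:5][BH2:7].C[C@@H:6](CC(F)F)[OH:1]`.

The step drawn here, read from left to right, is a transfer of two hydrogens from an amine borane to a carbonyl group.

Partner A is `[BH3-:7][NH2+:5]C1CC1`, which bears H7, N5, B7 and H5, and partner B is `C[C:6](=[O:1])CC(F)F`, which bears O1 and C6.

The forecaster pictured H7 moving from B7 to C6 and H5 moving from N5 to O1 in one cyclic motion. The forecaster reasoned that the hydride transfer would drive the step. The forecaster thought the difluoroalkyl chain would make C6 more electrophilic. The forecaster thought the cyclopropyl group on nitrogen would strengthen the hydride donor somewhat. The forecaster judged the proton on nitrogen to be only moderately acidic, so it expected the proton transfer to trail the hydride transfer. H5-N5 should lengthen only modestly at the saddle point. H5-O1 should still be a long contact there. The forecaster concluded that a central to slightly late hydride part and an early proton part would put the whole transition state at the centre of the path. The forecaster expected the fluorines and the alkylated nitrogen both to help, and it reasoned its way to one number for the barrier above the separated molecules. The forecaster guessed one distance each for H5-N5 and H5-O1 at the saddle point.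

Now I do my own bookkeeping from the drawing. Two bonds form, H5-O1 and H7-C6. Two bonds break, H5-N5 and B7-H7.

I turn to the calculation and commit to one question at a time. What is the shape of the path? The path runs in one stage. The saddle point has a single imaginary frequency of 689i cm-1.

I take the proton on nitrogen next. The amine borane starts with an H5-N5 distance of 1.03 Å at the reactant end of the path. The optimised saddle point has an H5-N5 distance of 1.14 Å at the transition state. The forecast of 1.10 Å for H5-N5 was 0.04 Å too short, which counts as a hit.

Then I go to the oxygen end of that proton. The saddle point has an H5-O1 distance of 1.38 Å. The forecast of 1.55 Å for H5-O1 was 0.17 Å too long. The alcohol ends up with an H5-O1 distance of 0.97 Å at the product end of the path.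

Now H7. The amine borane starts with a B7-H7 distance of 1.23 Å at the reactant end of the path. The saddle point has a B7-H7 distance of 1.37 Å at the transition state. On the carbon side I find an H7-C6 distance of 1.38 Å. The alcohol ends up with an H7-C6 distance of 1.11 Å at the product end of the path.

Lengths alone leave me short of a position on the path, so I move to bond orders. Bond orders are Wiberg bond orders in the IAO basis and charges are IAO charges, at B3LYP-D3(BJ)/def2-SVP. Around H7 I read a B7-H7 bond order of 0.51 at the transition state and an H7-C6 bond order of 0.42. Around H5 I read an H5-N5 bond order of 0.60 and an H5-O1 bond order of 0.28. The heavy atoms show a C6-O1 bond order of 1.33 and a B7-N5 bond order of 0.90.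

How far has each bond come? B7-H7 stands at 48% of its change in bond order, and H7-C6 stands at 45% of its change in bond order. H5-N5 stands at 30% of its change in bond order, and H5-O1 stands at 30% of its change in bond order. On average the four forming and breaking bonds stand at 38% of their change in bond order. As to the look of the saddle point, the blind forecast that the transition state would be central does not hold: the saddle point is early.

Energies remain. Here the level is ωB97M-V/def2-TZVP//B3LYP-D3(BJ)/def2-SVP in the gas phase, energies are told in electronic energy and a barrier is measured from the separated molecules, save where something else is named. Between the two ends of the step lies a -20.7 kcal/mol reaction energy at ωB97M-V/def2-TZVP//B3LYP-D3(BJ)/def2-SVP in the gas phase, in electronic energy, between the separate, relaxed molecules of the two sides.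

What does reaching the saddle point cost each molecule? Partner A carries an electronic distortion energy of partner A of 20.0 kcal/mol at B3LYP-D3(BJ)/def2-SVP in the gas phase. Partner B carries an electronic distortion energy of partner B of 16.5 kcal/mol at B3LYP-D3(BJ)/def2-SVP in the gas phase. Against these stands an electronic interaction energy of -38.2 kcal/mol between the two distorted partners at the transition state at B3LYP-D3(BJ)/def2-SVP in the gas phase.

Now the climb itself. A first figure is a 2.8 kcal/mol barrier at B3LYP-D3(BJ)/def2-TZVP//B3LYP-D3(BJ)/def2-SVP in the gas phase, in electronic energy, above the separated molecules. The figure I keep is a 5.2 kcal/mol barrier at ωB97M-V/def2-TZVP//B3LYP-D3(BJ)/def2-SVP in the gas phase, in electronic energy, above the separated molecules. The blind forecast of 19.0 kcal/mol for the barrier in electronic energy above the separated molecules at ωB97M-V/def2-TZVP//B3LYP-D3(BJ)/def2-SVP in the gas phase was 13.8 kcal/mol too high.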